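The forecaster could see the drawn structures, the bonds that change, the level and the medium, and it could see no number from the calculation. The step as drawn is `CC(N)[C:9](=[O:6])[CH:7](C)[NH2:3]>>CC(N)[C:9]1([NH2:3])[O:6][CH:7]1C`. In the reactant C9 carries a double bond to O6 and is joined to C7, and C7 carries N3 and a methyl group. In the product N3 stands on C9, and O6 bridges C9 and C7 in a three-membered ring. So C9-N3 forms, C7-O6 forms, C7-N3 breaks and C9-O6 drops to a single bond.

What would that cost? The forecaster reasoned that a strong carbonyl group would be given up for a three-membered ring. It argued that an amino group on a saturated carbon would be a poor migrating group. The forecaster pictured the nitrogen crossing a four-membered arrangement of N3, C7, C9 and O6. It expected a barrier typical of uncatalysed concerted skeletal rearrangements in the gas phase. And what would the transition state look like? The forecaster reasoned that the product would be far less stable than the reactant, and it concluded that the transition state would be late. It expected the ring to be largely closed by then. It expected C7-O6 to be the shorter of the two forming bonds, and it thought the nitrogen would trail the oxygen closure.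

Before any energy can mean something, its terms have to be fixed: barriers are counted from the minimum at the reactant end of the path; unless something else is named they are given in electronic energy, in the gas phase, at ωB97M-V/def2-TZVP//B3LYP-D3(BJ)/def2-SVP. How high is the climb, then? The calculation gives a barrier of 68.9 kcal/mol in electronic energy above the minimum at the reactant end of the path at ωB97M-V/def2-TZVP//B3LYP-D3(BJ)/def2-SVP in the gas phase. The blind forecast of 70.0 kcal/mol for the barrier in electronic energy above the minimum at the reactant end of the path at ωB97M-V/def2-TZVP//B3LYP-D3(BJ)/def2-SVP in the gas phase came out 1.1 kcal/mol too high, which counts as a hit. And how do the two ends of the path compare? The step carries a 10.6 kcal/mol reaction energy in electronic energy between the minima at the two ends of the path at ωB97M-V/def2-TZVP//B3LYP-D3(BJ)/def2-SVP in the gas phase.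

Energies leave the geometry open. The next thing to know is where the atoms stand at the saddle point. For the new bond at C9, the optimised structure has C9-N3 measuring 1.42 Å at the product end of the path and C9-N3 measuring 1.52 Å at the transition state. The forecast of 1.95 Å for C9-N3 came out 0.43 Å too long. The ring closure at O6 needs the same two points, and the computed path has C7-O6 measuring 1.44 Å at the product end of the path and C7-O6 measuring 2.27 Å at the transition state. The forecast of 1.75 Å for C7-O6 came out 0.52 Å too short. For the bond that breaks, the two points to compare are C7-N3 measuring 1.47 Å at the reactant end of the path and C7-N3 measuring 2.07 Å at the transition state.

A distance alone tells nothing about how much of a bond is present, so a sceptic wants a second measure. Bond orders are Wiberg bond orders in the IAO basis and charges are IAO charges, at B3LYP-D3(BJ)/def2-SVP. For the oxygen, the two charges to compare are -0.40 e on O6 at the reactant end of the path and -0.68 e on O6 at the transition state. For the nitrogen, the pair is -0.55 e on N3 at the reactant end of the path and -0.49 e on N3 at the transition state.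

How much of each bond is there at the top of the climb? The calculation has C9-N3 with a bond order of 0.81, C7-O6 with a bond order of 0.26 and C7-N3 with a bond order of 0.46. The old carbonyl link appears as C9-O6 with a bond order of 1.20. Those values still need their end points, and the share of each change answers that. C9-N3 has made 75% of its change in bond order. C7-O6 has made 24% of its change in bond order. C7-N3 has made 56% of its change in bond order. The forecast that the nitrogen would trail the oxygen closure does not hold: C9-N3 is both shorter and further along than C7-O6. The three forming and breaking bonds have made 52% of their change in bond order on average. The blind forecast that the transition state would be late does not hold: the transition state is central.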